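How high is the barrier here? We start at the whiteboard with the drawing: `C[CH:8]([C@@H:9]1[CH2:4][CH2:7][C@@H:1]([CH2:3][CH2:2]1)[C:6](=[O:5])NCC(NCc1ccccc1)=O)C`. The step is a cyclohexane ring leaving its chair. We read the moving part as the ring C9-C4-C7-C1-C3-C2, with C2 bonded back to C9. A neural network potential named OrbMol v2 yielded structures and energies. C9 carries the isopropyl group through C8, and C1, across the ring, carries the amide carbon C6. The remaining ring atoms, C2, C3, C4 and C7, are methylene carbons. C6 holds O5 and a nitrogen, and from that nitrogen a chain runs out to a benzene ring. We keep the chain in view, though the motion we follow sits in the ring. In the chair, C8 on C9 is equatorial and C6 on C1 is axial. The path starts from this chair, which need not be the lower one.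

The forecaster began from the bare ring, where leaving a chair for a twist-boat meant passing through a half-chair-like region with several ring torsions eclipsed at once, and where the twist-boat itself kept some torsional strain. C9 and C1 looked cis to the forecaster, with the isopropyl group comfortably equatorial and C6 axial, suffering gauche contacts with the ring. That axial strain was already paid for in the start, the forecaster reasoned, and it ought to ease as the ring twisted and C6 swung outward to a pseudo-equatorial place. The end point was therefore placed somewhat below the parent value, and the flat amide was judged able to rotate away from contacts. The barrier was thought to fall less than the end point, since only part of the relief was felt at the transition region and the isopropyl group had to keep clear of the flattening ring. The benzyl amide tail was remote and was taken to follow along, adding at most a little noise.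

With the forecast on the board, we turn to the computed path. The two minima are a chair and a twist-boat. C1-C6 turns as well on the way. At the transition state the total pucker of the ring comes to 0.59 Å; it is 0.57 Å in the chair and 0.79 Å in the twist-boat. Gas-phase electronic energy is meant, counted from the starting form. The path passes over a saddle point 10.6 kcal/mol above the start. The path was traced from one initial conformer. The end lies 4.6 kcal/mol above the start. The board also carries a barrier of 6.0 kcal/mol for the way back. The potential was built to copy ωB97M-V in def2-TZVPD. Now we hold the forecast against the calculation. The guess of 9.8 kcal/mol for the barrier proved 0.8 kcal/mol too low. The forecast of 4.6 kcal/mol for end minus start met the computed value. The step stops before the other chair, which was not calculated.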